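Start with what sits on the reacting carbons of the ketone as drawn, `FC(F)(F)[C:7]1=[C:3](c2ccccc2Cl)[C@@H:8]2CC[C@H:2]1[C:1]2=[O:4]`. C7 carries a trifluoromethyl group and C3 carries an ortho-chlorophenyl group, with the chlorine on the ring carbon next to the one bonded to C3. These two substituted carbons are joined to each other by the double bond C3-C7. Next to C3 stands C8, and next to C7 stands C2. Each of these two carbons bears one hydrogen and one methylene neighbour, and the two methylene groups are bonded to each other. C1 is the carbonyl carbon: it is bonded to C8, C2 and O4 and bears nothing else, forming a one-atom bridge between C8 and C2. The two ends of the double bond carry different groups, the fluorinated one on C7 and the aryl one on C3.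

The step as drawn runs `FC(F)(F)[C:7]1=[C:3](c2ccccc2Cl)[C@@H:8]2CC[C@H:2]1[C:1]2=[O:4]>>[O+:4]#[C-:1].FC(F)(F)[C:7]1=[CH:2]CC[CH:8]=[C:3]1c1ccccc1Cl`.

As drawn, from left to right, this step is a cheletropic loss of carbon monoxide from a cyclic ketone to a diene.

Two bonds break here, C8-C1 and C2-C1, and both belong to the carbonyl carbon. No new bond forms between atoms that were apart. C1 leaves with O4 as carbon monoxide, `[C-:1]#[O+:4]`, and C1-O4, a double bond in the ketone, is drawn as a triple bond in that small molecule. What stays behind is the diene `FC(F)(F)[C:7]1=[CH:2]CC[CH:8]=[C:3]1c1ccccc1Cl`. In that remaining skeleton, C8-C3 rises to a double bond, C7-C2 rises to a double bond, and C3-C7 drops to a single bond.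

The diene is a six-membered carbon ring with two double bonds joined through one single bond, and its other two ring atoms are the methylene groups. The trifluoromethyl group stays on C7 and the ortho-chlorophenyl group stays on C3, so the two substituents stand on the inner carbons of the diene. C2 and C8 are its outer carbons, and each keeps its one hydrogen. Both are drawn with defined stereochemistry in the ketone and as alkene carbons in the diene. The methylene pair appears in neither list of changing bonds.

Energies are electronic, at B3LYP-D3(BJ)/def2-SVP in the gas phase, counted from the minimum at the reactant end of the path; how far a bond has come means the share made of its change in Wiberg bond order between the path's two ends.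

35.1 kcal/mol is the barrier, +8.7 kcal/mol the reaction energy.

The saddle point in numbers: C8-C1 2.13 Å (bond order 0.38) and C2-C1 2.09 Å (bond order 0.40).

At the saddle point the two breaking bonds have come 57% of their way on the mean; its class, 333 steps computed alike, has a median of 58%, with eight of ten from 56% to 60%: this step lies at the lower edge of that span, within a point of its end.

Up to a reaction energy of +28.4 kcal/mol, their median, these steps make up the less uphill half, with saddle points at a median of 57%; the other half at 58%: within a point of each other: in this class the two halves do not part; this step is of the less uphill half.

Three classes, computed alike and ordered by their median reaction energies, each with that median and, behind it, the median of how far the bonds have come at its saddle points: a 1,3-dipolar cycloaddition of an azomethine imine to an alkyne, 57 steps: -58.7 kcal/mol, 24%; a six-electron ring closure of a dienylketene to a cyclohexa-2,4-dienone, 94 steps: -28.2 kcal/mol, 28%; this step's class, 333 steps: +28.4 kcal/mol, 58%.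

Within 2 points of the median of this step's class: there lie eight of ten or more of its steps, and so much a next step of the class has to allow for.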